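The drawn step, `CC(C)O[C:3]1=[CH:1][C@H:6]2O[C@@H:7]1[CH:9]=[CH:8]2>>CC(C)O[C:3]#[CH:1].o1[cH:6][cH:8][cH:9][cH:7]1`, puts an isopropoxy group on C3 and a hydrogen on C1, the two carbons of one double bond in the bicyclic reactant. C6 and C7 are the bridgehead carbons, linked through the bridging oxygen, and C8 and C9 carry the other double bond. Which bonds have to go? Reading from left to right, C6-C1 and C7-C3 break, and C3-C1 ends as the triple bond of the isopropoxy alkyne. The five-membered ring that holds the oxygen leaves as furan. The two breaking bonds differ in their neighbours as drawn: C7-C3 reaches the carbon with the isopropoxy group, C6-C1 the carbon with the hydrogen.

As drawn, from left to right, this step is a retro-Diels-Alder loss of an alkyne from a 7-oxanorbornadiene to a furan.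

What has to be known before any energy can be trusted? Its geometry, to begin with: the saddle point and the minima on both sides were optimised at B3LYP-D3(BJ)/def2-SVP, and every other level here is a single point on those geometries. How high does the saddle point stand, and how far does that number differ from level to level on the same structures? What separates the two ends of the step at each level?

Barriers are counted from the reactant at its lowest located minimum; unless something else is named they are given in electronic energy, in the gas phase, at B3LYP-D3(BJ)/def2-SVP. Reaching the saddle point takes a barrier in electronic energy above the reactant at its lowest located minimum at B3LYP-D3(BJ)/def2-SVP in the gas phase that comes to 42.6 kcal/mol. Is that number tied to one level? A single point on the same structures returns a barrier in electronic energy above the reactant at its lowest located minimum at M06-2X/6-311+G(d,p)//B3LYP-D3(BJ)/def2-SVP in the gas phase that comes to 44.7 kcal/mol. The remaining level, again a single point, yields a barrier in electronic energy above the reactant at its lowest located minimum at ωB97X-D/def2-TZVP//B3LYP-D3(BJ)/def2-SVP in the gas phase that comes to 49.0 kcal/mol.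

The other end of the step needs the same scrutiny. What lies between the bicyclic reactant and the alkyne with furan? The calculation assigns the step a 19.1 kcal/mol reaction energy in electronic energy between the separate, relaxed molecules of the two sides at B3LYP-D3(BJ)/def2-SVP in the gas phase. Next comes an 18.9 kcal/mol reaction energy in electronic energy between the separate, relaxed molecules of the two sides at M06-2X/6-311+G(d,p)//B3LYP-D3(BJ)/def2-SVP in the gas phase. Then stands a 19.9 kcal/mol reaction energy in electronic energy between the separate, relaxed molecules of the two sides at ωB97X-D/def2-TZVP//B3LYP-D3(BJ)/def2-SVP in the gas phase.

How far apart are the barriers, measured against the level of the geometry? In electronic energy in the gas phase, the change from B3LYP-D3(BJ)/def2-SVP to M06-2X/6-311+G(d,p)//B3LYP-D3(BJ)/def2-SVP raises the barrier, counted from the reactant at its lowest located minimum, by 2.1 kcal/mol. And the remaining single point? In electronic energy in the gas phase, the change from B3LYP-D3(BJ)/def2-SVP to ωB97X-D/def2-TZVP//B3LYP-D3(BJ)/def2-SVP raises the barrier, counted from the reactant at its lowest located minimum, by 6.4 kcal/mol.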